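In `CS[B:7](SC)[CH2:1][C:4](C)=[O:6]>>CS[B:7](SC)[O:6][C:4](C)=[CH2:1]`, the bond B7-O6 forms and the bond B7-C1 breaks. In the reactant, boron carries two methylthio groups and the methylene carbon C1, which is joined to the carbonyl carbon C4; C4 also bears a methyl group and the doubly bonded oxygen O6. In the product, boron carries the two methylthio groups and O6, and C1 stands as a methylene end on C4. The drawing demands two further changes between these atoms: C1-C4 rises to a double bond, and C4-O6 drops to a single bond. Both methylthio groups stay on boron on either side of the arrow. As drawn, from left to right, this step is a 1,3-shift of boron from carbon to oxygen in an alpha-boryl ketone.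

Three questions arise from these structures. How high is the saddle point that links the two ends? From which point on the path is that height counted? And what numbers do other levels give for the same geometries?

For what comes next, the level is ωB97M-V/def2-TZVP//B3LYP-D3(BJ)/def2-SVP in the gas phase and the energies are given in electronic energy, unless something else is named; a barrier is counted from the reactant at its lowest located minimum. The passage of boron from C1 to O6 faces a 24.3 kcal/mol barrier in electronic energy above the reactant at its lowest located minimum at ωB97M-V/def2-TZVP//B3LYP-D3(BJ)/def2-SVP in the gas phase. A single molecule enters the step, so there are no two partners to keep apart. The minimum at the reactant end of the path is a starting point of its own. The calculation arrives at a 24.3 kcal/mol barrier in electronic energy above the minimum at the reactant end of the path at ωB97M-V/def2-TZVP//B3LYP-D3(BJ)/def2-SVP in the gas phase.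

The level is the next thing to vary, with the structures left untouched. With the saddle point and the minima on both sides kept as optimised at B3LYP-D3(BJ)/def2-SVP, the barrier in electronic energy above the reactant at its lowest located minimum in the gas phase comes to 27.7 kcal/mol at B3LYP-D3(BJ)/def2-SVP, 26.6 kcal/mol at B3LYP/6-31G(d), 27.3 kcal/mol at B3LYP-D3(BJ)/6-31G(d), 25.0 kcal/mol at PBE0-D3(BJ)/def2-TZVP and 24.3 kcal/mol at ωB97M-V/def2-TZVP. Each of these numbers can also be set beside the level on which the geometries were optimised, and two such comparisons are at hand. In the first, set against B3LYP-D3(BJ)/def2-SVP, B3LYP-D3(BJ)/6-31G(d)//B3LYP-D3(BJ)/def2-SVP moves the barrier, counted from the reactant at its lowest located minimum, by 0.4 kcal/mol, which counts as about the same, both in electronic energy in the gas phase. In the second, set against B3LYP-D3(BJ)/def2-SVP, PBE0-D3(BJ)/def2-TZVP//B3LYP-D3(BJ)/def2-SVP lowers the barrier, counted from the reactant at its lowest located minimum, by 2.7 kcal/mol, both in electronic energy in the gas phase.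

Where does the step lead? The path ends with a -7.4 kcal/mol reaction energy in electronic energy between the minima at the two ends of the path at B3LYP-D3(BJ)/def2-SVP in the gas phase. The step shows a -8.0 kcal/mol reaction energy in electronic energy between the minima at the two ends of the path at ωB97M-V/def2-TZVP//B3LYP-D3(BJ)/def2-SVP in the gas phase.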